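I start from the drawing: `C1CC1[NH2+:9][BH3-:3].C1CC([N:8]=[CH2:1])C1>>C1CC1[NH:9][BH2:3].C1CC([NH:8][CH3:1])C1`. In the first molecule, N9 carries a cyclopropyl ring, the hydrogen H9 and the boron B3. N9 is drawn with a positive charge and B3 with a negative one. B3 carries three hydrogens, and H3 is one of them. In the second molecule, N8 carries a cyclobutyl ring and a double bond to C1. C1 is a methylene end. Now I commit to the bonds. The H9-N9 bond breaks and the H9-N8 bond forms. The B3-H3 bond breaks and the H3-C1 bond forms. C1-N8 drops to a single bond. As drawn, from left to right, this step is a transfer of two hydrogens from an amine borane to an imine.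

I take the forecaster's reasoning next. The forecaster reasoned that the hydride transfer to the carbon-nitrogen double bond would be the harder part. It reasoned that the cyclic arrangement would impose a geometric cost. The forecaster argued that turning an imine into a saturated amine would be strongly downhill. The forecaster assumed that releasing the boron product would cost little. The whole step should then be clearly exothermic.

Now I need a height, and first a convention: unless something else is named, barriers are counted from the separated molecules and given in electronic energy, in the gas phase, at ωB97M-V/def2-TZVP//B3LYP-D3(BJ)/def2-SVP. For this saddle point, the calculation gives a 12.5 kcal/mol barrier in electronic energy above the separated molecules at ωB97M-V/def2-TZVP//B3LYP-D3(BJ)/def2-SVP in the gas phase. Concerning the height, the blind forecast of 24.0 kcal/mol for the barrier in electronic energy above the separated molecules at ωB97M-V/def2-TZVP//B3LYP-D3(BJ)/def2-SVP in the gas phase was 11.5 kcal/mol too high.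

That figure is bare electronic energy, so I go through the other kinds one by one. With zero-point energy I have a 10.7 kcal/mol barrier in electronic energy with zero-point energy above the separated molecules at ωB97M-V/def2-TZVP//B3LYP-D3(BJ)/def2-SVP in the gas phase. Enthalpy comes next, with a 10.1 kcal/mol barrier in enthalpy above the separated molecules at ωB97M-V/def2-TZVP//B3LYP-D3(BJ)/def2-SVP in the gas phase. The free energy of activation is the free-energy difference between the saddle point and the separated molecules, the quantity that goes into a rate. The harmonic treatment comes to a 22.9 kcal/mol barrier in free energy (harmonic, 1 atm) above the separated molecules at ωB97M-V/def2-TZVP//B3LYP-D3(BJ)/def2-SVP in the gas phase. Low modes after Grimme bring a 23.9 kcal/mol barrier in free energy (low modes after Grimme, 1 atm) above the separated molecules at ωB97M-V/def2-TZVP//B3LYP-D3(BJ)/def2-SVP in the gas phase. Changing the standard state leaves me with a 21.0 kcal/mol barrier in free energy (harmonic, 1 M) above the separated molecules at ωB97M-V/def2-TZVP//B3LYP-D3(BJ)/def2-SVP in the gas phase. Grimme's low modes on that standard state give a 22.0 kcal/mol barrier in free energy (low modes after Grimme, 1 M) above the separated molecules at ωB97M-V/def2-TZVP//B3LYP-D3(BJ)/def2-SVP in the gas phase.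

Now I keep the geometries and change the level. The barrier in electronic energy above the separated molecules in the gas phase, always with the saddle point and the minima on both sides as optimised at B3LYP-D3(BJ)/def2-SVP, comes to 4.5 kcal/mol at B3LYP-D3(BJ)/def2-SVP, 14.9 kcal/mol at B3LYP/6-31G(d), 9.2 kcal/mol at B3LYP-D3(BJ)/def2-TZVP, 9.3 kcal/mol at ωB97X-D/6-311+G(d,p) and 12.5 kcal/mol at ωB97M-V/def2-TZVP. I note each step away from the geometry's own level. From B3LYP-D3(BJ)/def2-SVP to B3LYP/6-31G(d)//B3LYP-D3(BJ)/def2-SVP the barrier, counted from the separated molecules, rises by 10.4 kcal/mol; both barriers are in electronic energy in the gas phase. Next, from B3LYP-D3(BJ)/def2-SVP to B3LYP-D3(BJ)/def2-TZVP//B3LYP-D3(BJ)/def2-SVP the barrier, counted from the separated molecules, rises by 4.7 kcal/mol; both barriers are in electronic energy in the gas phase. Then, from B3LYP-D3(BJ)/def2-SVP to ωB97X-D/6-311+G(d,p)//B3LYP-D3(BJ)/def2-SVP the barrier, counted from the separated molecules, rises by 4.8 kcal/mol; both barriers are in electronic energy in the gas phase.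

Where does the step lead? The path ends with a reaction energy that comes to -23.1 kcal/mol in electronic energy between the minima at the two ends of the path at ωB97M-V/def2-TZVP//B3LYP-D3(BJ)/def2-SVP in the gas phase. The geometry's own level has a reaction energy that comes to -23.0 kcal/mol in electronic energy between the minima at the two ends of the path at B3LYP-D3(BJ)/def2-SVP in the gas phase. The separated sides show a reaction energy that comes to -30.4 kcal/mol in electronic energy between the separate, relaxed molecules of the two sides at ωB97M-V/def2-TZVP//B3LYP-D3(BJ)/def2-SVP in the gas phase. The blind forecast of -22.0 kcal/mol for the reaction energy in electronic energy between the separate, relaxed molecules of the two sides at ωB97M-V/def2-TZVP//B3LYP-D3(BJ)/def2-SVP in the gas phase was 8.4 kcal/mol too high.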